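I start from the drawing. `CC(S(CC[C@]12CC[C@](CC1)(CC2)c1[n:9]([c:5]([n:4]n1)-[c:3]1[cH:1]ccc[c:2]1C(F)(F)[F:8])[CH3:6])(=O)=O)(C)C` At one end I find a tert-butyl group on a sulfonyl sulfur. A carbon chain leads from that sulfur to a saturated cage. At the far bridgehead of the cage hangs a five-membered ring with three nitrogens, N4 and N9 among them. I walk around that ring to C5. From C5 a single bond reaches C3 of a benzene ring. That bond, C5-C3, is the moving part. The step is the passage of two linked aromatic rings through a common plane. I read its neighbours next. Of the four atoms beside the axis, C2 bears a trifluoromethyl group, C1 bears a hydrogen, N9 bears a methyl group and N4 is bare. Behind energies and coordinates stands a neural network potential, OrbMol v2.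

The forecaster reasoned from the drawing alone. The trifluoromethyl group and the methyl group on N9 could not both be accommodated near coplanarity, the forecaster judged, so the rings had to start strongly twisted, yet short of perpendicular, as some conjugation remained and the wider exterior angles of the five-membered ring relieved the crowding a little. This passage looked like the easier of the pair, with those groups on opposite sides, but it still carried penalties. The fluorines pressed against the lone pair of N4, sterically and electrostatically, and the methyl hydrogens, H6 among them, ran into H1. Regained conjugation repaid only a little, while splayed bond angles and a turn of the trifluoromethyl group offered some relief at N4. The sulfone-bearing cage was judged too remote to play any part. Adding these effects together, the forecaster committed to a single figure for the barrier.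

Now I follow the calculation. How far do the rings turn? At the start the twist of one ring against the other is about 85°, at the transition state 0°, at the end about 80°. For the twist at the start the forecast was 68°, about 17° too narrow. The torsion N9-C5-C3-C2 measures 180° in the transition structure. Which atoms meet on the way through? Going through the plane brings N9 past C1 and N4 past C2. I check the hydrogens first. H6 belongs to the methyl group and H1 to the benzene ring. At the saddle point, where N9 meets C1, H6···H1 is down to 2.01 Å. F8 is one fluorine of the trifluoromethyl group. Where N4 passes C2, N4···F8 closes to 2.69 Å at the saddle point. Then I look at the frame around the axis. The angle N9-C5-C3 is 124° at the start, 128° at the saddle and 124° at the end. C5-C3 stays at 1.48 Å throughout. What does the passage cost? Gas-phase electronic energy is meant, counted from the starting form, unless said otherwise. The computation shows a climb of 11.1 kcal/mol in electronic energy to the saddle point and a barrier of 13.4 kcal/mol in free energy at 298 K, Grimme's treatment of low modes. The path was traced from a single starting conformer. The forecast of 10.0 kcal/mol for the barrier in electronic energy was 1.1 kcal/mol too low. The potential aims to copy ωB97M-V/def2-TZVPD. How do the forms at the two ends compare? The end minus the start is 0.2 kcal/mol in electronic energy, too little to call one the lower. In free energy at 298 K, end minus start is 0.6 kcal/mol. The passage with N9 facing C2 was not computed.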